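`CC1(C)[C@@H](C#N)[C@@H:3]2[C:8](=O)[O:4][C@H:6]1[CH:2]=[CH:9]2`

Two bonds have to be broken, C3-C8 and C6-O4, and no new bond has to be made between atoms that are unbonded on the left of the drawing: `CC1(C)[C@@H](C#N)[C@@H:3]2[C:8](=O)[O:4][C@H:6]1[CH:2]=[CH:9]2>>O=[C:8]=[O:4].CC1(C)[C@@H](C#N)[CH:3]=[CH:9][CH:2]=[CH:6]1`. As drawn, from left to right, this step is a retro-Diels-Alder loss of carbon dioxide from the bicyclic adduct of a 2-pyrone and an alkene. The reactant is a bicyclic lactone with C3 and C6 as its bridgeheads. Three bridges of two atoms each link these bridgeheads: C8 and O4 of the lactone, which also has a carbonyl oxygen on C8; C9 and C2, joined by a double bond; and two saturated carbons. C3 and C6 each carry one hydrogen. C3 is attached to the saturated carbon bearing the cyano group, and C6 to the one bearing two methyl groups. Two molecules stand on the product side. One is carbon dioxide, in which O4-C8 rises to a double bond. The other is a six-membered carbocycle with two carbon-carbon double bonds, and it carries the cyano group and the two methyl groups. In this ring C3-C9 rises to a double bond, C2-C6 rises to a double bond and C9-C2 drops to a single bond. The chain C3, C9, C2, C6 is a conjugated diene. The two reaction energies told here are taken between the separate, relaxed molecules of the two sides, as the product side's energy less the reactant side's; throughout this class one molecule becomes two; energies, geometries and harmonic frequencies alike come from B3LYP-D3(BJ)/def2-SVP, gas phase. For this step the calculation gives a reaction energy of -4.2 kcal/mol in electronic energy and of -7.8 kcal/mol with zero-point energy: its correction is -3.6 kcal/mol. Every vibration keeps some energy even at absolute zero, its zero-point energy; two molecules made from one have fewer vibrations together than the one had. Leaving the class aside and counting all 8,144 computed steps in which one molecule becomes two, none larger than 24 non-hydrogen atoms, the corrections centre on a median of -3.8 kcal/mol, with four in five between -5.0 kcal/mol and -2.4 kcal/mol; for a step whose class is not counted, that gives: electronic reaction energy less 3.8 kcal/mol, margin 1.4 kcal/mol. Narrowed to this class (384 counted steps) the median correction is -3.6 kcal/mol and four in five fall between -3.8 kcal/mol and -3.1 kcal/mol; this step's own correction lies inside that range. The finer rule puts the reaction energy with zero-point energy of a further step of the class at its electronic reaction energy less 3.6 kcal/mol, margin 0.5 kcal/mol, that range's farthest reach from its median; it is the correction's spread that the margin measures: how accurate the reaction energy is at this level is another matter. The coarser rule, worked on this step, gives -8.0 kcal/mol where the calculation has -7.8 kcal/mol: 0.2 kcal/mol apart, inside the coarser rule's margin of 1.4 kcal/mol. With the class's median, -4.2 kcal/mol less 3.6 kcal/mol, the estimate for this step, -7.8 kcal/mol, meets the computed value to the tenth; the nearer estimate is the class's.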